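What does this propargylic sulfenate do when it rearranges, and how high is the barrier of that step?

Start with the drawing: `COC(=O)C[S:2][O:9][CH2:1][C:5]#[C:7]C(C)(C)C>>COC(=O)C[S@@:2](=[O:9])[C:7](C(C)(C)C)=[C:5]=[CH2:1]`. On the left, S2 bears a methylene carrying a methyl ester group, and its other neighbour is O9. O9 is tied to C1, a methylene, and C1 stands next to C5. C5 and C7 share the triple bond, and C7 carries a tert-butyl group.

The step drawn here, read from left to right, is a [2,3]-sigmatropic rearrangement of a propargylic sulfenate to an allenyl sulfoxide.

Now take the bonds one at a time. The sulfur attaches to the alkyne carbon that bears the tert-butyl group: C7-S2 forms. At the other end of the chain, C1-O9 breaks. At the saddle point, S2, O9, C1, C5 and C7 make up a ring of five atoms. C1-C5 rises to a double bond, C7-C5 drops to a double bond, and O9-S2 rises to a double bond. In the product, C5 stands between two double bonds, with C1 as the terminal methylene of the allene. C7 now bears S2 beside its tert-butyl group, and S2 bears O9 as its sulfoxide oxygen.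

On geometries from B3LYP-D3(BJ)/def2-SVP throughout: electronic energies in the gas phase, with barriers from the reactant at its lowest located minimum. At B3LYP/def2-SVP this step's barrier is 25.0 kcal/mol, at B3LYP-D3(BJ)/def2-SVP 21.6 kcal/mol: a move by -3.4 kcal/mol. Of its class 72 steps are computed alike: for them that move has a median of -2.5 kcal/mol, and eight of ten lie between -4.0 kcal/mol and -1.1 kcal/mol: this step lies inside that span. The barrier at B3LYP-D3(BJ)/def2-SVP of a next step computed alike is estimated by its barrier at B3LYP/def2-SVP with the class's median added, give or take 1.5 kcal/mol: of the steps counted, eight of ten or more bear that out. If nothing is added, this step's barrier at B3LYP/def2-SVP is 3.4 kcal/mol off the one at B3LYP-D3(BJ)/def2-SVP; with the median added the sum reads 22.5 kcal/mol and misses by 0.9 kcal/mol: within the allowance. This step belongs to the 72 steps counted.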